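How far along its path does the saddle point of the step `CC(=O)[N-:9][N+:5](C)=[CH2:8].C[CH:2]=[CH2:1]>>CC(=O)[N:9]1[N:5](C)[CH2:8][C@@H:2](C)[CH2:1]1` lie, and where does that stand among the steps of its class?

C8-C2 forms and N9-C1 forms, which makes two new bonds, while C8-N5 drops to a single bond and C2-C1 drops to a single bond.

The step drawn here, read from left to right, is a 1,3-dipolar cycloaddition of an azomethine imine to an alkene.

The azomethine imine `CC(=O)[N-:9][N+:5](C)=[CH2:8]` offers a chain of three labelled atoms, C8, N5 and N9. C8 is a methylene end, carrying two hydrogens and joined by a double bond to N5. N5 carries a methyl group and the formal positive charge. N9, joined to N5 by a single bond, carries the formal negative charge and an acetyl group, whose carbonyl carbon is bonded directly to N9.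

The alkene `C[CH:2]=[CH2:1]` is propene. C1 is its methylene end, with two hydrogens. C2 carries one hydrogen and a methyl group, so one of the two alkene carbons is substituted and the other is not.

The new bonds join the two ends of the chain to the two alkene carbons: the methylene end C8 bonds to the methyl-bearing C2, and N9, with its acetyl group, bonds to the methylene end C1. The two nitrogens stay joined to each other, and the acetyl group and both methyl groups stay where they are drawn.

The product `CC(=O)[N:9]1[CH2:1][C@H:2](C)[CH2:8][N:5]1C` is a saturated ring of five atoms, three carbons and two nitrogens. Both nitrogens are neutral as drawn. N5 has three single bonds, to N9, to C8 and to its methyl group, and N9 has three, to N5, to C1 and to the carbonyl carbon. C8 is now a ring methylene between N5 and C2, and C1 a ring methylene between C2 and N9. C2 bears the methyl group and one hydrogen, is drawn with one defined configuration, and is separated from each nitrogen by one ring methylene.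

The transition state of this step has the endo shape.

Energies are electronic, at B3LYP-D3(BJ)/def2-SVP in the gas phase, counted from the complex of the two partners; how far a bond has come means the share made of its change in Wiberg bond order between the path's two ends.

8.5 kcal/mol is the barrier, -40.9 kcal/mol the reaction energy.

The saddle point in numbers: C8-C2 2.23 Å (bond order 0.35) and N9-C1 2.28 Å (bond order 0.28).

On the mean the two forming bonds have come 32% of their way at the saddle point; the 120 steps of its class computed alike show a median of 31%, eight of ten between 27% and 34%: this step lies inside that span.

Up to a reaction energy of -37.5 kcal/mol, their median, these steps make up the more downhill half, with saddle points at a median of 31%; the other half at 32%: within a point of each other: in this class the two halves do not part; this step is of the more downhill half.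

Taken class by class, 87 classes computed alike: the classes' saddle points lie at a median of 27% in the third with the most downhill median reaction energies (-107.9 kcal/mol to -31.5 kcal/mol), 39% in the middle third, 51% in the third at the uphill end (-9.5 kcal/mol to +39.7 kcal/mol); this step's class, at -37.5 kcal/mol, belongs to the first third; for related steps textbooks know this direction, the more downhill the earlier the saddle point, as the Hammond postulate.

In this step's class the bonds have come within 4 points of the class's median in eight of ten or more of the steps: so much to allow for on a next step of the class.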